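`COc1ccc(/[N:3]=[CH:7]/[C:4](C)=[N+:2]=[N-:8])cc1`

A methoxy-bearing aryl ring sits on N3, with the methoxy group para to that nitrogen, a single hydrogen sits on C7, and a methyl group sits on C4: `COc1ccc(/[N:3]=[CH:7]/[C:4](C)=[N+:2]=[N-:8])cc1>>COc1ccc(-[n:3]2[cH:7][c:4](C)[n:2][n:8]2)cc1`. As drawn, from left to right, this step is a ring closure of an alpha-diazoimine to a 1,2,3-triazole. The left side is one open-chain molecule. N3 and C7 share the double bond of the imine, and a single bond ties C7 to C4, the carbon that carries the diazo group, with N2 as its inner nitrogen and N8 as its terminal nitrogen. The drawing puts a formal plus charge on N2 and a formal minus charge on N8, and the molecule as a whole is neutral. The right side is also one molecule, made of the same atoms: a five-membered ring of three nitrogens and two carbons, drawn with no formal charge on any atom. The new bond is N3-N8, which joins the imine nitrogen to the terminal diazo nitrogen and closes the ring. No bond breaks as drawn. With the ring written in localised bonds, N3-C7 and C4-N2 drop to single bonds and C7-C4 rises to a double bond. Everything here is at B3LYP-D3(BJ)/def2-SVP in the gas phase, the geometries and harmonic frequencies too; both reaction energies are taken between the minima at the two ends of the path, the reactant side's energy being taken off the product side's; the class is one in which one molecule becomes another; each species counts as an ideal gas at 1 atm, 298.15 K. This step's reaction energy is -21.7 kcal/mol in electronic energy and -18.3 kcal/mol in free energy: a correction of +3.4 kcal/mol. This correction is made of +1.2 kcal/mol in zero-point energy and thermal enthalpy and +2.2 kcal/mol in the entropy term. Taking every class together, over 550 computed steps in which one molecule becomes another, none larger than 23 non-hydrogen atoms, the corrections centre on a median of +0.7 kcal/mol, with four in five between -1.8 kcal/mol and +3.6 kcal/mol; without a class to go by, the estimate is the electronic reaction energy plus 0.7 kcal/mol, give or take 2.9 kcal/mol. In this class by itself 38 steps are counted: a median correction of +3.4 kcal/mol, with four in five from +2.9 kcal/mol to +3.9 kcal/mol; the step told here stands inside that range. The class's rule gives a further step's reaction energy in free energy as its electronic reaction energy plus 3.4 kcal/mol, give or take 0.5 kcal/mol, as far as that range reaches from the median; what the margin covers is the correction's spread, not the error of a reaction energy. This step by the coarser rule: -21.0 kcal/mol, against -18.3 kcal/mol from the calculation, a gap of 2.7 kcal/mol, inside that rule's margin of 2.9 kcal/mol. The class's rule on this step: -21.7 kcal/mol plus 3.4 kcal/mol gives -18.3 kcal/mol, which is the computed value to the tenth; the nearer estimate is the class's.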